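I look at the reaction as drawn: `[CH:7](/c1ccc2ccc(cc2n1)C(F)(F)F)=[CH:2]\C(=O)c1ncccc1.[cH:4]1[cH:8]o[cH:6][cH:9]1>>c1cc2c(nc1[C@@H:7]1[C@H:8]3O[C@H:6]([CH:9]=[CH:4]3)[C@H:2]1C(=O)c1ncccc1)cc(C(F)(F)F)cc2`. The forecaster was shown the structures, the bonds that change, the method and what was asked, but no number. The forecaster thought furan would be a poor diene. The forecaster reasoned that the reaction would sacrifice the special stabilisation of the furan ring. That loss should keep the barrier from being very low. I turn to the other partner. It reasoned that the alkene would be strongly electron-poor. It expected the pyridyl ketone on C2 to deplete the alkene. It expected the quinoline ring on C7 to do the same, with the trifluoromethyl group adding to the pull. Such an alkene should have a lowered acceptor orbital and overlap better with the electron-rich furan. In the gas phase, the large flat ring groups should also attract the furan at the saddle point. The forecaster judged the barrier from these opposing pulls.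

My next question is the pair of forming bonds, C7-C8 and C2-C6. The forecaster reasoned that the ketone would be the stronger acceptor. It expected C7 to be the more electrophilic alkene carbon as the carbon beta to the carbonyl. The forecaster expected C8 to attack C7 as the nucleophilic furan carbon. It expected negative charge to gather on C2 and spread into the carbonyl group. It thought the quinoline ring would pull the opposite way and offset part of this polarisation. The forecaster concluded that C7-C8 should form ahead of C2-C6 by a clear margin that would stop short of extreme. The forecaster guessed a length for each of these bonds at the saddle point.

Now I leave the forecast and take the calculation. The drawing shows a Diels-Alder reaction. Behind both geometries and energies stands OrbMol v2, which is a neural network potential. The potential stands in for ωB97M-V/def2-TZVPD. A small network trained on like steps at the potential's target DFT level corrected both geometries and energies. Counting starts at the separate molecules, with gas-phase electronic energy.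

I commit to the height. The computation yields a barrier of 17.0 kcal/mol. The blind forecast of 15.0 kcal/mol for the barrier turned out 2.0 kcal/mol too low. The step as a whole comes with a -12.6 kcal/mol reaction energy between the separate, relaxed molecules of both sides. A single initial conformer underlies the barrier.

Now I look at the bonds. Bond orders (Wiberg) and charges are from GFN2-xTB. The transition state has a C7-C8 bond order of 0.42 at the saddle point and a C2-C6 bond order of 0.33. In the substrate C2-C7 is drawn as a double bond. The saddle point shows a C2-C7 bond order of 1.36. In the product C4-C9 is the double bond of the new ring. Around the furan carbons, the saddle point shows a C8-C4 bond order of 1.26 at the saddle, a C4-C9 bond order of 1.58 and a C9-C6 bond order of 1.29.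

I need the finished bonds as a yardstick. The product has a C7-C8 length of 1.55 Å at the end of the path and C2-C6 at 1.57 Å at the product end of the path.

Last come the two lengths at the saddle point. I take the bond to C8 and find C7-C8 of length 2.02 Å in the transition structure. The guess of 2.08 Å for C7-C8 lay 0.06 Å too long. The bond to C6 shows a C2-C6 length of 2.16 Å at the saddle. The forecast of 2.40 Å for C2-C6 ended up 0.24 Å too long. The carbonyl group on the alkene lies away from the diene (exo), and the other approach is not told here.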